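`c1ccc([C:8](/[CH:6]=[CH:3]\[CH:2]=[CH2:7])=[CH2:1])cc1>>c1ccc([C:8]2=[CH:6][CH:3]=[CH:2][CH2:7][CH2:1]2)cc1`

`FC(F)(F)[C:8](/[CH:6]=[CH:3]\[CH:2]=[CH2:7])=[CH2:1]>>FC(F)(F)[C:8]1=[CH:6][CH:3]=[CH:2][CH2:7][CH2:1]1`

Each of the two reactions drawn here, read from left to right, is a 6 pi electrocyclic ring closure.

The same carbon skeleton reacts in the phenyl member and in the trifluoromethyl member: each reactant is an open-chain conjugated triene whose six chain carbons run in the order C1, C8, C6, C3, C2, C7, with methylene ends at C1 and C7 and the middle double bond drawn cis. In both reactions one new bond forms, C7-C1, joining the two methylene ends. No bond breaks outright as drawn. C7-C2, C3-C6 and C8-C1 each drop to a single bond, while C2-C3 and C6-C8 each rise to a double bond. The one group that is changed stands on C8: a phenyl ring in the phenyl member, a trifluoromethyl group in the trifluoromethyl member. C8 is an inner carbon of the triene and takes no part in the new bond, but it is bonded directly to C1, one of the two atoms that the new bond joins. The other chain carbons carry hydrogen alone. Each product is a cyclohexadiene, a six-membered carbon ring with two conjugated double bonds, and the group remains on one of its doubly bonded ring carbons.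

The energies at both levels rest on the geometries optimised at B3LYP-D3(BJ)/def2-SVP; a gap is called only where it is larger than 1.0 kcal/mol; both members' barriers are counted from the reactant at its lowest located minimum; all barriers here are electronic energies in the gas phase. At B3LYP-D3(BJ)/def2-SVP the barrier is 24.1 kcal/mol for the phenyl member and 24.0 kcal/mol for the trifluoromethyl member, a gap of 0.1 kcal/mol: too close to call. For the phenyl member the barrier at ωB97M-V/def2-TZVP is 27.1 kcal/mol, for the trifluoromethyl member it is 25.5 kcal/mol; between the two lies a gap of 1.6 kcal/mol, the trifluoromethyl member being the lower. The barriers move by +3.0 kcal/mol for the phenyl member and by +1.5 kcal/mol for the trifluoromethyl member between B3LYP-D3(BJ)/def2-SVP and ωB97M-V/def2-TZVP; taken as the trifluoromethyl member's barrier less the phenyl member's, the gap is -0.1 kcal/mol at B3LYP-D3(BJ)/def2-SVP and -1.6 kcal/mol at ωB97M-V/def2-TZVP, a move of 1.5 kcal/mol. Taking the counted pairs of the class together, 108 pairs of 88 reactions, the same change of level moves a barrier by 2.4 kcal/mol in the median and a pair's gap by 0.7 kcal/mol, sizes without sign; eight of ten gaps move by 1.4 kcal/mol or less; of the 74 pairs whose gap is called at B3LYP-D3(BJ)/def2-SVP, the order at ωB97M-V/def2-TZVP is the same in 47, the reverse in none and too close to call in 27; the count takes in this pair too. Should a further pair of this class come up, the gap at B3LYP-D3(BJ)/def2-SVP stands for the gap at ωB97M-V/def2-TZVP, give or take 1.4 kcal/mol in eight cases of ten; a single barrier is another matter: its median move, 2.4 kcal/mol, is at least twice the gap's, 0.7 kcal/mol; none of these numbers says how accurate either level is. This pair's own move of the gap, 1.5 kcal/mol, lies beyond the 1.4 kcal/mol that covers eight cases of ten; and an order that cannot be called at B3LYP-D3(BJ)/def2-SVP is called at ωB97M-V/def2-TZVP: the lower barrier is the trifluoromethyl member's.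

How often such an estimate holds was counted on some computed cases of the class; for further cases it may hold less often.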